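In `[BH3-:8][NH3+:6].C[C:7](C)=[N:4]c1cccc(Cl)c1>>[BH2:8][NH2:6].C[CH:7](C)[NH:4]c1cccc(Cl)c1`, the bonds to be made are H6-N4 and H8-C7, and the bonds to be broken are H6-N6 and B8-H8. The step drawn here, read from left to right, is a transfer of two hydrogens from an amine borane to an imine. The amine borane on the left is `[BH3-:8][NH3+:6]`: boron B8 and nitrogen N6 are joined, each carries three hydrogens, H8 is one of those on B8 and H6 is one of those on N6, and the drawing puts a formal minus charge on B8 and a formal plus charge on N6. Its partner is the imine `C[C:7](C)=[N:4]c1cccc(Cl)c1`. Here C7 carries two methyl groups and a double bond to N4, and N4 carries a benzene ring with a chlorine meta to the nitrogen. On the right, the amine borane has become `[BH2:8][NH2:6]`: B8 and N6 each keep two hydrogens, and the drawing shows neither atom with a formal charge. The imine has become the amine `C[CH:7](C)[NH:4]c1cccc(Cl)c1`. C7-N4 drops to a single bond. C7 now bears the former H8 beside its two methyl groups, and N4 bears the former H6 beside the ring and C7. All energies are electronic energies in the gas phase; one set of geometries, optimised at B3LYP-D3(BJ)/def2-SVP, serves both levels; by reaction energy is meant the difference between the separate, relaxed molecules of the two sides. For this step the calculation gives a reaction energy of -30.2 kcal/mol at M06-2X/def2-TZVP and of -28.7 kcal/mol at ωB97M-V/def2-TZVP; that is a shift of +1.5 kcal/mol. Among the 127 steps counted for this class, shifts run from +0.8 kcal/mol to +1.6 kcal/mol in eight cases of ten, with a median of +1.2 kcal/mol; among those counted, this step lies inside that span. Given a further step of the class, the class's rule gives that step's reaction energy at ωB97M-V/def2-TZVP as the one at M06-2X/def2-TZVP plus 1.2 kcal/mol, with a margin of 0.4 kcal/mol, that span's farthest reach from its median; it is the shift's spread that the margin measures: how near either level comes to the true value is another matter. On this step: -30.2 kcal/mol plus 1.2 kcal/mol gives -29.0 kcal/mol; at ωB97M-V/def2-TZVP the calculation gives -28.7 kcal/mol; the two values lie 0.3 kcal/mol apart, inside the margin.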